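You start with the bonds to be made and broken, by their atom labels, and you read them off `NC([CH:3]=[O:8])[CH:7](O)[OH:9]>>NC([CH2:3][OH:8])[C:7](O)=[O:9]`. What changes in this step is this: a carbon-hydrogen bond forms, a hydrogen-oxygen bond forms, a carbon-hydrogen bond breaks, a hydrogen-oxygen bond breaks, a carbon-oxygen single bond becomes a double bond and a carbon-oxygen double bond becomes a single bond; the class of this step holds steps that start from one molecule, taken from two public data sets and computed anew, that share one pattern of such changes with it. Of a structure only the changing bonds, and which of them have an atom in common, decide on membership; 10 non-hydrogen atoms is the largest member's size. What is the reactant? It is a chain of three carbons. C3 is an aldehyde carbon, bearing one hydrogen and a double bond to O8. C7 bears two hydroxyl groups, one of them O9-H9, and its hydrogen is H7. The carbon between them carries an amino group. Where does each hydrogen end up? C7-H7 breaks and C3-H7 forms, with H7 passing from C7 to C3. O9-H9 breaks and O8-H9 forms, with H9 passing from O9 to O8. What happens to the two carbon-oxygen bonds? C7-O9 rises to a double bond and C3-O8 drops to a single bond. What do you have in the product? You have an amino acid: C7 is now a carboxylic acid carbon with O9 as its carbonyl oxygen, and C3 bears two hydrogens and the hydroxyl group O8-H9. And the saddle point? There, C3, O8, H9, O9, C7 and H7 form a ring of six atoms. Geometries from B3LYP-D3(BJ)/def2-SVP; on them electronic energies in the gas phase, barriers from the minimum at the reactant end of the path. The barrier of this step: 44.4 kcal/mol at B3LYP/def2-SVP; 44.0 kcal/mol at B3LYP-D3(BJ)/def2-SVP; the move, -0.4 kcal/mol. Eight of ten of the 80 steps of its class computed alike show a move between -1.2 kcal/mol and +0.1 kcal/mol, with a median of -0.5 kcal/mol: this step lies inside that span. In the median the class hardly moves, by -0.5 kcal/mol: what matters is the allowance; what carries over to a next step computed alike is the barrier at B3LYP/def2-SVP plus the class's median, with an allowance of 0.7 kcal/mol, as an estimate of the barrier at B3LYP-D3(BJ)/def2-SVP: in the class itself that held for eight of ten or more of the steps. Taken as it is, this step's barrier at B3LYP/def2-SVP misses the one at B3LYP-D3(BJ)/def2-SVP by 0.4 kcal/mol; once the median is added the distance is 0.1 kcal/mol (the sum: 43.9 kcal/mol): within the allowance. The 80 steps counted include this step.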